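`COC(=O)[C:2](C#N)=[N+:6]=[N-:1].C[Se][CH:8]=[CH2:3]`

Let us start at the board with the bonds that have to be made: C2-C3 forms and N1-C8 forms, and nothing is broken outright. The whole reaction, with labels on the reacting atoms, is `COC(=O)[C:2](C#N)=[N+:6]=[N-:1].C[Se][CH:8]=[CH2:3]>>COC(=O)[C@@:2]1(C#N)[N:6]=[N:1][C@H:8]([Se]C)[CH2:3]1`.

We have two partners. The diazo compound `COC(=O)[C:2](C#N)=[N+:6]=[N-:1]` has C2 carrying a methyl ester group and a cyano group, and C2 is doubly bonded to N6, which bears the formal positive charge; N1 at the terminus bears the formal negative charge. The alkene `C[Se][CH:8]=[CH2:3]` has a methylene end, C3, and a carbon C8 that carries the methylselanyl group. In the product `COC(=O)[C@@:2]1(C#N)[N:6]=[N:1][C@H:8]([Se]C)[CH2:3]1` we see C2 joined to C3 and N1 joined to C8, so a ring closes. We count its members as drawn: C2, N6, N1, C8, C3, five atoms. Inside that ring C2-N6 drops to a single bond, and C3-C8 drops to a single bond as well. The nitrogen-nitrogen link is drawn double on both sides, so we leave it alone.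

What is open? We write the questions on the board. Where along the path does the transition state lie? How high does the energy stand there? And do the two new bonds change together or one after the other? The alkene is unsymmetrical and so is the diazo compound, so the drawing itself leaves that last question standing.

Two conventions before we walk the path. For everything we say about how far a bond has come, the bond orders are of Wiberg's kind, in the IAO basis. For the energies, barriers are counted from the complex of the two partners; unless something else is named they are given in electronic energy, in the gas phase, at B3LYP-D3(BJ)/def2-SVP.

Now we follow the path from the reactant end. The thing to look at is the pair of gaps at the two ends of the diazo unit, C2 facing C3 and N1 facing C8, with the five reacting atoms arranged as a ring and the ester carbonyl group s-trans to the C2-N6 bond. At the top of the profile we stop and look at both gaps: 43% into the stretch of the path in which the bonds change, the electronic energy at B3LYP-D3(BJ)/def2-SVP in the gas phase stands at 25.9 kcal/mol above the complex of the two partners; C2-C3 is 2.18 Å long (bond order 0.38), N1-C8 is 2.12 Å long (0.39). As for its place, the transition state comes at 43% of the stretch of the path in which the bonds change.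

The height of the climb is then a barrier of 25.9 kcal/mol in electronic energy above the complex of the two partners at B3LYP-D3(BJ)/def2-SVP in the gas phase. On the same geometries, a single-point refinement yields a barrier of 28.3 kcal/mol in electronic energy above the complex of the two partners at ωB97M-V/def2-TZVP//B3LYP-D3(BJ)/def2-SVP in the gas phase.

Next, the question of sequence. We have two new bonds of different kinds, one between two carbons and one between nitrogen and carbon, and we want to know how their changes are spread over the path. The computed bond orders settle it: along the path C2-C3 and N1-C8 change together.

What remains is the product end. There we look at the same two contacts again, now as ring bonds of the closed five-membered heterocycle, and at where the energy stands relative to our zero. Close to the end of the stretch the ring looks like this: 98% into the stretch of the path in which the bonds change, the electronic energy at B3LYP-D3(BJ)/def2-SVP in the gas phase stands at 6.3 kcal/mol below the complex of the two partners; C2-C3 is 1.61 Å long (bond order 0.93), N1-C8 is 1.57 Å long (0.93).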